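`C/[N+:6]([CH2-:1])=[CH:3]\C#N.NC(=O)[CH:8]=[CH2:2]`

C3-C8 and C1-C2: are these the bonds that have to be made, and does any bond have to be broken, in `C/[N+:6]([CH2-:1])=[CH:3]\C#N.NC(=O)[CH:8]=[CH2:2]>>C[N:6]1[CH2:1][CH2:2][C@@H:8](C(N)=O)[C@@H:3]1C#N`?

The step drawn here, read from left to right, is a 1,3-dipolar cycloaddition of an azomethine ylide to an alkene.

What stands on each side? On the left are two molecules. The ylide `[CH2-:1]/[N+:6](C)=[CH:3]/C#N` has a nitrogen, N6, that carries a methyl group and a formal positive charge. N6 is joined to the methylene end C1, which bears the formal negative charge, and by a double bond to C3. The alkene `[CH2:2]=[CH:8]C(N)=O` is an amide, with C8 doubly bonded to the terminal carbon C2. On the right is one molecule, `C[N:6]1[CH2:1][CH2:2][C@@H:8](C(N)=O)[C@@H:3]1C#N`, a five-membered ring made up of N6, C1, C2, C8 and C3.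

Which bonds are new, and which are gone? C3-C8 and C1-C2 are new on the product side, and each joins an end of the ylide to an end of the alkene. No bond breaks. C8-C2 drops to a single bond, the carbon-nitrogen double bond of the ylide is a single bond in the product, and the formal charges are gone.

What sits at the reacting atoms? C1 and C2 each carry two hydrogens. C3 carries one hydrogen and the cyano group, and C8 carries one hydrogen and the carbamoyl group. C3 and C8 are the two stereocentres of the product.

Each reaction energy is taken between the separate, relaxed molecules of the two sides; all energies are electronic energies in the gas phase; one set of geometries, optimised at B3LYP-D3(BJ)/def2-SVP, serves both levels.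

The reaction energy of this step is -61.7 kcal/mol at M06-2X/def2-TZVP, -66.3 kcal/mol at ωB97M-V/def2-TZVP: the reaction energy shifts by -4.6 kcal/mol.

Over 449 counted steps of this class, the shift has a median of -4.5 kcal/mol, eight of ten from -5.3 kcal/mol to -3.6 kcal/mol; this step, one of those counted, lies inside that span.

For a further step of this class, the estimate of the reaction energy at ωB97M-V/def2-TZVP is the value at M06-2X/def2-TZVP less 4.5 kcal/mol, usually to within 0.9 kcal/mol (how far the span above reaches from its median); the margin is on the shift between the two levels alone, not on how accurate either level is.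

This step by the rule: -61.7 kcal/mol less 4.5 kcal/mol comes to -66.2 kcal/mol; the value computed at ωB97M-V/def2-TZVP is -66.3 kcal/mol, a gap of 0.1 kcal/mol, inside the margin.

How often such an estimate holds was counted on some computed cases of the class; for further cases it may hold less often.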